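What can be read off the drawing before any number is asked for? The reactant `C1C[C@@H:5]([OH:3])[C@H:1]2C[C@@H]12` is a five-membered ring fused to a cyclopropane. C5 carries the hydroxyl group, whose atoms are O3 and H3. Its ring neighbour C1 is one of the two carbons that both rings share, so C1 belongs to the three-membered ring as well. The product `C(C[CH:5]=[O:3])C1C[CH2:1]1` is an open chain with an aldehyde group at one terminus and a cyclopropyl group at the other.

Which bonds have to change? C5-C1 breaks, and with it the five-membered ring opens. O3-H3 breaks. C1-H3 forms, which places the hydroxyl hydrogen on the cyclopropane carbon. O3-C5 rises to a double bond. The four reacting atoms C5, O3, H3 and C1 make up a ring of four atoms at the saddle point.

What would one say from the structures alone? A forecaster reasoned that a four-membered arrangement gives the migrating hydrogen poor overlap, and it expected the cost to be very high for that reason. The forecaster thought that a cyclopropane carbon would tolerate developing negative charge better than an ordinary alkyl carbon. It also expected the opening of the bicyclic skeleton and the oxygen on C5 to lower the cost somewhat. The forecaster argued that the carbon fragment should separate substantially before C1 could accept the hydrogen, so that C5-C1 would be stretched well beyond a single bond. It expected O3-H3 to be only moderately elongated. Judged by change in bond order, the forecaster expected C5-C1 to be further along than O3-H3.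

What has to be known to test this? To begin with, the distances in the reactant: the calculation gives a C5-C1 distance of 1.54 Å in the reactant as the data set optimised it and an O3-H3 distance of 0.98 Å. At the saddle point it gives 1.87 Å for C5-C1 and 1.40 Å for O3-H3 and 1.31 Å for C1-H3 at the transition state. On the carbon-carbon distance: the forecast of 2.10 Å for C5-C1 is 0.23 Å longer than the calculated value. On the oxygen-hydrogen distance: the forecast of 1.30 Å for O3-H3 is 0.10 Å shorter than the calculated value and counts as a hit.

Distances are not shares of a change, so a second measure is needed, and its meaning has to be fixed beforehand: bond orders are Wiberg bond orders in the IAO basis and charges are IAO charges, at B3LYP-D3(BJ)/def2-SVP on the data set's geometries. How far has each bond come? On the two breaking bonds: C5-C1 has made 46% of its change in bond order at the transition state, and O3-H3 has made 72% of its change in bond order. For the new bond to hydrogen, C1-H3 has made 39% of its change in bond order. On the two bonds to the hydrogen: at the transition state, O3-H3 is further along than C1-H3. On the two breaking bonds set against each other: the blind forecast that C5-C1 would be further along than O3-H3 at the transition state has the numbers leaning against it: they put O3-H3 ahead, though not by enough on every measure for a firm call. Where does the saddle point stand between the two sides? The calculation says that on average the three forming and breaking bonds stand at 52% of their change in bond order at the transition state, and the transition state is central.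

Does charge gather on C1, the point the forecaster raised? The calculation gives a charge of -0.16 e on C1 in the reactant as the data set optimised it, and beside it a charge of -0.33 e on C1 at the transition state. What of the oxygen? There it finds a charge of -0.54 e on O3 in the reactant as the data set optimised it, set against a charge of -0.67 e on O3 at the transition state.

Only now the energies, and a sceptic asks what kind they are: unless something else is named, an energy here is an electronic energy at B97-D3/def2-mSVP in the gas phase, and a barrier is counted from the reactant as the data set optimised it. Bond orders, charges and any energy named at B3LYP-D3(BJ)/def2-SVP are ours, on the geometries of the data set of Grambow, Pattanaik and Green; the energies at B97-D3/def2-mSVP are that set's own; it checked that the motion of the imaginary mode fits the bonds that change, and it reports no path followed down from the saddle point. The data set lists this step in the opposite direction: the side told here as the reactant is the one that it lists as the product, and the barrier told here is counted from the data set's own energies of the saddle point and of that side.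

How high is the barrier? The calculation gives a barrier in electronic energy at B97-D3/def2-mSVP in the gas phase (above the reactant as the data set optimised it) that comes to 71.6 kcal/mol. On that height: the blind forecast of 70.0 kcal/mol for the barrier in electronic energy at B97-D3/def2-mSVP in the gas phase (above the reactant as the data set optimised it) lies 1.6 kcal/mol under the calculated value and counts as a hit. How do the two sides compare? The calculation gives a reaction energy of -4.0 kcal/mol in electronic energy at B97-D3/def2-mSVP in the gas phase (between the two sides as the data set optimised them). And the way back? For it the calculation gives a reverse barrier of 75.6 kcal/mol in electronic energy at B97-D3/def2-mSVP in the gas phase (above the product as the data set optimised it).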